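The question is how high the barrier of the step `CO[c:9]1c(=O)o[cH:6][cH:2][cH:7]1.CO[C:8]#[CH:4]>>CO[C@:9]12C(=O)O[C@H:6]([CH:2]=[CH:7]1)[CH:4]=[C:8]2OC` lies, how long its two forming bonds are at the transition state, and where on the path that transition state stands.

On seeing the structures, the forecaster pictured a concerted step in which the pyrone ring would offer a four-carbon diene from C9 through C7 and C2 to C6, with the alkyne C8-C4 as the two-carbon partner. It reasoned that the lactone should draw electron density out of the diene, while the methoxy group on the alkyne should make that partner electron-rich. The forecaster judged the pairing to be of the inverse kind, with the filled orbital of the alkyne largest at C4 and the empty orbital of the pyrone largest at C6. It concluded that C6-C4 should be the short forming bond at the transition state. It inferred that C9-C8 should stay long because it would join two carbons that each carry a methoxy group. The forecaster argued that the methoxy group on C9 should bring the barrier down somewhat. It thought that the aromatic character of the pyrone should still keep the barrier from being low. The forecaster concluded that the transition state should lie central on the path.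

The step drawn here, read from left to right, is a Diels-Alder reaction of a 2-pyrone with an alkyne. Partner A is `CO[c:9]1[cH:7][cH:2][cH:6]oc1=O`, which bears C2, C6, C7 and C9, and partner B is `[CH:4]#[C:8]OC`, which bears C4 and C8. The drawn structures fix the bookkeeping. C9 carries a methoxy group and is bonded to the carbonyl carbon of the lactone, and C6 is bonded to the ring oxygen. C8 carries the methoxy group of the alkyne, and C4 carries a hydrogen. Two bonds form, C9-C8 and C6-C4, so the ring becomes a bicycle with the lactone as one bridge. C7-C2 rises to a double bond in the product, while C9-C7 and C2-C6 become single bonds and C8-C4 drops from a triple to a double bond.

The saddle point has a single imaginary frequency of 489i cm-1. The optimised structure has a C9-C8 distance of 2.41 Å at the transition state. The forecast of 2.60 Å for C9-C8 came out 0.19 Å too long. The other new bond shows a C6-C4 distance of 2.15 Å. The forecast of 2.15 Å for C6-C4 came out exactly right, which counts as a hit. The product end of the path has a C9-C8 distance of 1.55 Å at the product end of the path and a C6-C4 distance of 1.51 Å.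

Next comes the electronic structure of the saddle point. By bond order is meant the Wiberg bond order in the IAO basis, by charge the IAO charge, at B3LYP-D3(BJ)/def2-SVP. In the ring of partner A the saddle point has C7-C2 with a bond order of 1.45 at the transition state, C9-C7 with a bond order of 1.34 and C2-C6 with a bond order of 1.37. Partner B has C8-C4 with a bond order of 2.36. The two forming bonds stand at C9-C8 with a bond order of 0.21 and C6-C4 with a bond order of 0.36. C9-C8 has covered 23% of the way to its product bond order, and C6-C4 has covered 36% of the way to its product bond order. The two forming bonds have made 29% of their change in bond order on average, and the calculation assigns a synchronicity of 0.78 at the transition state. The blind forecast that the transition state would be central does not hold: this is an early transition state.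

Now the energies. What follows is electronic energy at ωB97M-V/def2-TZVP on geometries from B3LYP-D3(BJ)/def2-SVP in the gas phase wherever nothing else is named, with each barrier counted from the separated molecules. The whole step has a reaction energy of -46.1 kcal/mol in electronic energy between the separate, relaxed molecules of the two sides at ωB97M-V/def2-TZVP//B3LYP-D3(BJ)/def2-SVP in the gas phase. Reaching the geometry of the saddle point costs partner A an electronic distortion energy of partner A of 16.6 kcal/mol at B3LYP-D3(BJ)/def2-SVP in the gas phase. Partner B pays an electronic distortion energy of partner B of 14.3 kcal/mol at B3LYP-D3(BJ)/def2-SVP in the gas phase. The contact between them brings an electronic interaction energy of -14.5 kcal/mol between the two distorted partners at the transition state at B3LYP-D3(BJ)/def2-SVP in the gas phase. The geometry level itself gives a barrier of 16.3 kcal/mol in electronic energy above the separated molecules at B3LYP-D3(BJ)/def2-SVP in the gas phase. The final figure for the step is a barrier of 21.9 kcal/mol in electronic energy above the separated molecules at ωB97M-V/def2-TZVP//B3LYP-D3(BJ)/def2-SVP in the gas phase. The blind forecast of 24.0 kcal/mol for the barrier in electronic energy above the separated molecules at ωB97M-V/def2-TZVP//B3LYP-D3(BJ)/def2-SVP in the gas phase came out 2.1 kcal/mol too high.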